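Let us start from what stands on the page: `O=[N+]([O-])c1cccc([C:1]#[CH:8])c1.Cl[B:6](Cl)[Cl:5]>>O=[N+]([O-])c1cccc(/[C:1](=[CH:8]/[B:6](Cl)Cl)[Cl:5])c1`. On the left, C1 and C8 are joined by a triple bond. C1 carries the benzene ring, and that ring has a nitro group meta to the alkyne. C8 carries a hydrogen. B6 carries three chlorines, and one of them is Cl5. On the right, C8-B6 is a new bond, C1-Cl5 is a new bond, B6-Cl5 is lost, and C8-C1 is drawn double. The step drawn here, read from left to right, is a haloboration of an alkyne, boron and the halogen adding to one side over four centres.

What, then, is the barrier of this step? Is it one number? How far does it shift with the kind of energy, with the method, with the medium? You need a common ground before any figure: unless something else is named, barriers are counted from the separated molecules and given in electronic energy, in the gas phase, at ωB97M-V/def2-TZVP//B3LYP-D3(BJ)/def2-SVP. On that ground, the saddle point has a barrier that comes to 14.6 kcal/mol in electronic energy above the separated molecules at ωB97M-V/def2-TZVP//B3LYP-D3(BJ)/def2-SVP in the gas phase.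

Now walk up the kinds of energy. Zero-point energy comes next, and with it you have a barrier that comes to 15.1 kcal/mol in electronic energy with zero-point energy above the separated molecules at ωB97M-V/def2-TZVP//B3LYP-D3(BJ)/def2-SVP in the gas phase.

What is the enthalpy of activation? It is the difference in heat content between the saddle point and the starting molecules, with vibrational, rotational and translational energy and the pressure-volume term included. For this step you get a barrier that comes to 14.9 kcal/mol in enthalpy above the separated molecules at ωB97M-V/def2-TZVP//B3LYP-D3(BJ)/def2-SVP in the gas phase.

And free energy? Here the saddle point stands at a barrier that comes to 26.2 kcal/mol in free energy (harmonic, 1 atm) above the separated molecules at ωB97M-V/def2-TZVP//B3LYP-D3(BJ)/def2-SVP in the gas phase.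

Now take the treatment of the low modes, which brings you to a barrier that comes to 27.8 kcal/mol in free energy (low modes after Grimme, 1 atm) above the separated molecules at ωB97M-V/def2-TZVP//B3LYP-D3(BJ)/def2-SVP in the gas phase.

What about the standard state? Turn to it, and you find a barrier that comes to 24.4 kcal/mol in free energy (harmonic, 1 M) above the separated molecules at ωB97M-V/def2-TZVP//B3LYP-D3(BJ)/def2-SVP in the gas phase. With the low modes handled as before, the saddle point has a barrier that comes to 25.9 kcal/mol in free energy (low modes after Grimme, 1 M) above the separated molecules at ωB97M-V/def2-TZVP//B3LYP-D3(BJ)/def2-SVP in the gas phase.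

Next, keep the structures and vary the method. With the saddle point and the minima on both sides kept as optimised at B3LYP-D3(BJ)/def2-SVP, the barrier in electronic energy above the separated molecules in the gas phase comes to 10.2 kcal/mol at B3LYP-D3(BJ)/def2-SVP, 14.1 kcal/mol at M06-2X/6-31G(d), 7.4 kcal/mol at PBE0-D3(BJ)/def2-SVP, 14.1 kcal/mol at ωB97X-D/6-311+G(d,p) and 14.6 kcal/mol at ωB97M-V/def2-TZVP.

And the surroundings? For the first medium, the barrier, counted from the separated molecules, falls by 3.2 kcal/mol on the way from the gas phase into the SMD (solvation model based on density) continuum model of toluene, at B3LYP-D3(BJ)/def2-SVP, in electronic energy. For the other medium, the barrier, counted from the separated molecules, falls by 6.9 kcal/mol on the way from the gas phase into the SMD (solvation model based on density) continuum model of acetonitrile, at B3LYP-D3(BJ)/def2-SVP, in electronic energy.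

Where does the step lead? The path has a reaction energy of -14.6 kcal/mol in electronic energy between the minima at the two ends of the path at B3LYP-D3(BJ)/def2-SVP in the gas phase. It also has a reaction energy of -13.1 kcal/mol in electronic energy between the minima at the two ends of the path at ωB97M-V/def2-TZVP//B3LYP-D3(BJ)/def2-SVP in the gas phase.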